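What could the forecaster see here, and what not? It saw the structures and the bonds that change. It saw no number of the calculation. The reaction as drawn is `c1(-c2sc3cc(O)ccc3c2Oc2ccc(cc2)OC2C[N:1](C2)C/C=C/C(N(C)C)=O)ccc(F)cc1.[Br:6][CH2:5]C=C>>C=C[CH2:5][N@+:1]1(C/C=C/C(=O)N(C)C)C[C@@H](Oc2ccc(Oc3c(-c4ccc(F)cc4)sc4cc(O)ccc34)cc2)C1.[Br-:6]`. The drawing shows an SN2 attack on an alkyl halide by a tertiary amine. The substrate holds a four-membered ring with one nitrogen. That nitrogen is N1. C5 is the methylene carbon of the allyl bromide and bears Br6. N1-C5 forms and C5-Br6 breaks.

What can be argued from this alone? The forecaster reasoned that the transition state would be an ion pair in the making, stabilised only by internal electrostatics and polarisation. It expected the carbon-bromine bond to be well stretched there. The forecaster argued that the double bond next to C5 would stabilise that carbon at the transition state. It reasoned that bromide would be a good leaving group and that the ring would leave N1 exposed. The forecaster judged that the unsaturated amide arm would slightly reduce the nucleophilicity of the nitrogen. It concluded with one figure for the barrier from the balance of these effects. The forecaster expected N1-C5 to be fairly advanced but longer than a finished bond, since the allylic centre would allow a somewhat loose transition state.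

What has to be known before any of this can be tested? First, where the numbers come from. Energies and coordinates were obtained with a neural network potential named OrbMol v2. The scale is gas-phase electronic energy, from the separated molecules, save where noted.

How high is the step? The computation yields a barrier of 16.6 kcal/mol. The blind forecast of 15.0 kcal/mol for the barrier lay 1.6 kcal/mol too low. The barrier rests on one initial conformer.

How do the three reacting atoms line up? The optimised structure has an angle N1-C5-Br6 of 160° at the transition state.

How much bonding does each changing bond show? Charges and Wiberg bond orders were computed with GFN2-xTB. The two values are a bond order of 0.45 for C5-Br6 at the saddle point and a bond order of 0.34 for N1-C5.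

What about the lengths of the breaking bond? Computed geometries show a C5-Br6 length of 1.96 Å at the reactant end and then C5-Br6 measuring 2.55 Å at the transition state. The guess of 2.50 Å for C5-Br6 proved 0.05 Å too short.

And the forming bond? Here the structures have N1-C5 of length 1.51 Å in the path's last minimum, beside an N1-C5 length of 2.00 Å in the transition structure. On this bond, the forecast of 2.10 Å for N1-C5 ended up 0.10 Å too long. The potential aims to copy ωB97M-V/def2-TZVPD.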